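What does the drawing itself hold? `N#CC[N:6]=[N+:5]=[N-:9].C[C:1]#[C:4]c1cccc(C#N)c1>>C[c:1]1[n:6](CC#N)[n:5][n:9][c:4]1-c1cccc(C#N)c1` On the left, N6 carries a methylene group that bears a cyano group, while N9 stands bare at the end of the chain of three nitrogens. In the alkyne, C1 carries a methyl group and C4 a benzene ring with a cyano group of its own. The new bonds N6-C1 and N9-C4 form. The product holds a five-membered ring with three nitrogens in a row. As drawn, from left to right, this step is a 1,3-dipolar cycloaddition of an azide to an alkyne.

What has to be known now? How high is the saddle point between these two ends, in which kind of energy, and counted from where? A number means nothing until those terms are fixed. The level is ωB97M-V/def2-TZVP//B3LYP-D3(BJ)/def2-SVP in the gas phase, the energies are given in electronic energy and a barrier is counted from the separated molecules, unless something else is named. The calculation finds a barrier that comes to 20.4 kcal/mol above the separated molecules, in electronic energy at ωB97M-V/def2-TZVP//B3LYP-D3(BJ)/def2-SVP in the gas phase.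

Does that figure survive a change in the kind of energy? With the zero-point term comes a barrier that comes to 21.1 kcal/mol above the separated molecules, in electronic energy with zero-point energy at ωB97M-V/def2-TZVP//B3LYP-D3(BJ)/def2-SVP in the gas phase. At B3LYP-D3(BJ)/def2-SVP in the gas phase, electronic energy with zero-point energy in place of electronic energy moves the barrier, counted from the separated molecules, by 0.7 kcal/mol: the two values count as about the same. The enthalpy of activation is the enthalpy difference between the transition state and the starting point, which is the electronic energy with zero-point and thermal energy added. Its value here is a barrier that comes to 20.7 kcal/mol above the separated molecules, in enthalpy at ωB97M-V/def2-TZVP//B3LYP-D3(BJ)/def2-SVP in the gas phase. And free energy? That count yields a barrier that comes to 34.4 kcal/mol above the separated molecules, in free energy (harmonic, 1 atm) at ωB97M-V/def2-TZVP//B3LYP-D3(BJ)/def2-SVP in the gas phase. At B3LYP-D3(BJ)/def2-SVP in the gas phase, free energy (harmonic, 1 atm) in place of electronic energy raises the barrier, counted from the separated molecules, by 14.0 kcal/mol. What does the treatment of the low modes do? The computed figure is a barrier that comes to 35.2 kcal/mol above the separated molecules, in free energy (low modes after Grimme, 1 atm) at ωB97M-V/def2-TZVP//B3LYP-D3(BJ)/def2-SVP in the gas phase. And the standard state? Here stands a barrier that comes to 33.3 kcal/mol above the separated molecules, in free energy (low modes after Grimme, 1 M) at ωB97M-V/def2-TZVP//B3LYP-D3(BJ)/def2-SVP in the gas phase, beside a barrier that comes to 32.5 kcal/mol above the separated molecules, in free energy (harmonic, 1 M) at ωB97M-V/def2-TZVP//B3LYP-D3(BJ)/def2-SVP in the gas phase.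

Where does the count begin? Another starting point brings a barrier that comes to 25.6 kcal/mol above the complex of the two partners, in electronic energy at ωB97M-V/def2-TZVP//B3LYP-D3(BJ)/def2-SVP in the gas phase. The same zero yields a barrier that comes to 27.0 kcal/mol above the complex of the two partners, in free energy (low modes after Grimme, 1 atm) at ωB97M-V/def2-TZVP//B3LYP-D3(BJ)/def2-SVP in the gas phase. How far apart do the two zeros lie? Counted from the complex of the two partners the barrier in electronic energy at B3LYP-D3(BJ)/def2-SVP in the gas phase is 7.3 kcal/mol higher than counted from the separated molecules. The depth of the complex is no sharp number here: in a double-zeta basis close partners borrow each other's basis functions, and that lowers both the complex and the transition state by a few kcal/mol against the separated molecules.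

Where does the step lead? The path ends with a -67.9 kcal/mol reaction energy between the minima at the two ends of the path, in electronic energy at ωB97M-V/def2-TZVP//B3LYP-D3(BJ)/def2-SVP in the gas phase. The geometry level gives a -65.6 kcal/mol reaction energy between the minima at the two ends of the path, in electronic energy at B3LYP-D3(BJ)/def2-SVP in the gas phase.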